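In the reaction `C[C:1]([C-:4](C#N)[N+:3](C1OCCO1)=[CH2:6])=[O:5]>>C[C:1]1=[C:4](C#N)[N:3](C2OCCO2)[CH2:6][O:5]1`, the negatively charged C4 bears a cyano group and is bonded to C1, the carbonyl carbon of an acetyl group, and to N3, which carries the formal positive charge. N3 also bears a saturated five-membered ring with two oxygen atoms, attached through the carbon between those oxygens, and it is double-bonded to C6, a methylene end. O5 is the carbonyl oxygen on C1. As drawn, from left to right, this step is a ring closure of an acyl azomethine ylide to a 4-oxazoline. C6-O5 forms, and a five-membered ring closes through C1, C4, N3, C6 and O5. C4-C1 rises to a double bond, N3-C6 drops to a single bond, and C1-O5 drops to a single bond.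

The saddle point and the minima on both sides were optimised at B3LYP-D3(BJ)/def2-SVP, and every other level here is a single point on those geometries. How high is the barrier at each level? What reaction energy does each level give? And how far does each barrier stand from the value at the geometry's own level? For all that comes next, the level is B3LYP-D3(BJ)/def2-SVP in the gas phase, the energies are given in electronic energy and a barrier is counted from the reactant at its lowest located minimum, unless something else is named.

The geometry's own level gives a barrier of 6.6 kcal/mol above the reactant at its lowest located minimum, in electronic energy at B3LYP-D3(BJ)/def2-SVP in the gas phase. A first single point returns a barrier of 5.4 kcal/mol above the reactant at its lowest located minimum, in electronic energy at B3LYP/6-31G(d)//B3LYP-D3(BJ)/def2-SVP in the gas phase. The calculation then comes to a barrier of 7.5 kcal/mol above the reactant at its lowest located minimum, in electronic energy at M06-2X/6-31G(d)//B3LYP-D3(BJ)/def2-SVP in the gas phase. With the basis set exchanged, the calculation on those geometries yields a barrier of 7.6 kcal/mol above the reactant at its lowest located minimum, in electronic energy at M06-2X/def2-TZVP//B3LYP-D3(BJ)/def2-SVP in the gas phase. Next comes a barrier of 5.5 kcal/mol above the reactant at its lowest located minimum, in electronic energy at ωB97X-D/def2-SVP//B3LYP-D3(BJ)/def2-SVP in the gas phase. The series closes with a barrier of 4.6 kcal/mol above the reactant at its lowest located minimum, in electronic energy at ωB97M-V/def2-TZVP//B3LYP-D3(BJ)/def2-SVP in the gas phase.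

Now the reaction energies. The geometry's own level gives a reaction energy of -8.7 kcal/mol between the reactant and the product, each at its lowest located minimum, in electronic energy at B3LYP-D3(BJ)/def2-SVP in the gas phase. The first single point returns a reaction energy of -11.9 kcal/mol between the reactant and the product, each at its lowest located minimum, in electronic energy at B3LYP/6-31G(d)//B3LYP-D3(BJ)/def2-SVP in the gas phase. The calculation then comes to a reaction energy of -15.8 kcal/mol between the reactant and the product, each at its lowest located minimum, in electronic energy at M06-2X/6-31G(d)//B3LYP-D3(BJ)/def2-SVP in the gas phase. With the basis set exchanged, the calculation on those geometries yields a reaction energy of -14.4 kcal/mol between the reactant and the product, each at its lowest located minimum, in electronic energy at M06-2X/def2-TZVP//B3LYP-D3(BJ)/def2-SVP in the gas phase. Next comes a reaction energy of -14.7 kcal/mol between the reactant and the product, each at its lowest located minimum, in electronic energy at ωB97X-D/def2-SVP//B3LYP-D3(BJ)/def2-SVP in the gas phase. The series closes with a reaction energy of -16.0 kcal/mol between the reactant and the product, each at its lowest located minimum, in electronic energy at ωB97M-V/def2-TZVP//B3LYP-D3(BJ)/def2-SVP in the gas phase.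

What remains is the distance of each barrier from the value at the geometry's own level, taken in the same sequence. For the first single point, in electronic energy in the gas phase, the change from B3LYP-D3(BJ)/def2-SVP to B3LYP/6-31G(d)//B3LYP-D3(BJ)/def2-SVP lowers the barrier, counted from the reactant at its lowest located minimum, by 1.2 kcal/mol. For the second, in electronic energy in the gas phase, the change from B3LYP-D3(BJ)/def2-SVP to M06-2X/6-31G(d)//B3LYP-D3(BJ)/def2-SVP moves the barrier, counted from the reactant at its lowest located minimum, by 0.9 kcal/mol: the two values count as about the same. With the basis set exchanged, in electronic energy in the gas phase, the change from B3LYP-D3(BJ)/def2-SVP to M06-2X/def2-TZVP//B3LYP-D3(BJ)/def2-SVP moves the barrier, counted from the reactant at its lowest located minimum, by 1.0 kcal/mol: the two values count as about the same. For the next single point, in electronic energy in the gas phase, the change from B3LYP-D3(BJ)/def2-SVP to ωB97X-D/def2-SVP//B3LYP-D3(BJ)/def2-SVP lowers the barrier, counted from the reactant at its lowest located minimum, by 1.1 kcal/mol. For the final one, in electronic energy in the gas phase, the change from B3LYP-D3(BJ)/def2-SVP to ωB97M-V/def2-TZVP//B3LYP-D3(BJ)/def2-SVP lowers the barrier, counted from the reactant at its lowest located minimum, by 2.0 kcal/mol.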